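Both paths start from one pair of molecules: the nitrone `CC(=O)/[CH:7]=[N+:4](/C)[O-:2]` and the terminal alkyne `CC(C)[C:3]#[CH:1]`. Look at the nitrone as three atoms in a row, C7, N4 and O2, with an acetyl group on C7 and a methyl group on N4. The alkyne offers two carbons: C1 carries hydrogen, and C3 carries the isopropyl group. Either way, the two ends of the row, C7 and O2, each pick up one alkyne carbon, and a ring closes that holds N4 and O2 side by side. C7-N4 drops to a single bond, and the triple bond C1-C3 ends up as a double bond in the ring. The plus charge on N4 and the minus charge on O2 are gone from the drawn product, and every atom of both molecules stays on board. C7 becomes a ring carbon with four different neighbours.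

The fork lies in which alkyne carbon goes where. Each path makes one carbon-carbon bond and one carbon-oxygen bond, but with different partners. On the substituted carbon at oxygen path the reaction is `CC(=O)/[CH:7]=[N+:4](/C)[O-:2].CC(C)[C:3]#[CH:1]>>CC(=O)[C@H:7]1[N:4](C)[O:2][C:3](C(C)C)=[CH:1]1`: C7-C1 forms, O2-C3 forms, and the isopropyl group ends up on the ring carbon bonded to oxygen, in `CC(=O)[C@@H]1C=C(C(C)C)ON1C`. On the substituted carbon at carbon path the reaction is `CC(=O)/[CH:7]=[N+:4](/C)[O-:2].CC(C)[C:3]#[CH:1]>>CC(=O)[C@@H:7]1[N:4](C)[O:2][CH:1]=[C:3]1C(C)C`: C7-C3 forms, O2-C1 forms, and the isopropyl group ends up on the ring carbon bonded to C7, in `CC(=O)[C@H]1C(C(C)C)=CON1C`. The two products are isomers, with the same atoms and a different ring position for that group.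

For what comes below, the charges are IAO charges and the bond orders are of Wiberg's kind, in the IAO basis, at B3LYP-D3(BJ)/def2-SVP. Anyone planning this reaction has the same three questions for both paths. How far have the new bonds come at each transition state? How high is each barrier? And in what do the two transition states differ?

Both transition states have the reacting atoms in a ring of five atoms, and both are s-trans at the carbonyl group on C7. Two distances for each structure tell how close the new partners have come. One optimised structure has lengths of 2.16 Å for C7-C1 and 2.13 Å for O2-C3 at the transition state of the substituted carbon at oxygen path. The other has lengths of 2.23 Å for C7-C3 and 2.03 Å for O2-C1 at the transition state of the substituted carbon at carbon path, and O2-C1 and C7-C3 are about equally far along at the transition state of the substituted carbon at carbon path. As for where these structures stand between the starting molecules and the ring, the transition state is early in both paths.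

Now the height of each pass. Unless something else is named, an energy here is an electronic energy at ωB97M-V/def2-TZVP on geometries from B3LYP-D3(BJ)/def2-SVP in the gas phase and a barrier is counted from the separated molecules. In the calculation, from the substituted carbon at oxygen path to the substituted carbon at carbon path the barrier in electronic energy above the separated molecules at ωB97M-V/def2-TZVP//B3LYP-D3(BJ)/def2-SVP in the gas phase goes up by 1.6 kcal/mol, from 10.7 kcal/mol to 12.3 kcal/mol. The substituted carbon at oxygen path is favoured over the substituted carbon at carbon path, of the paths computed.

Next come the charges at the four atoms that make the new bonds. On the nitrone side, the charge on C7 at the transition state of the substituted carbon at oxygen path, -0.08 e, and that at the transition state of the substituted carbon at carbon path, -0.09 e, are about the same, and the charge on O2 at the transition state of the substituted carbon at oxygen path, -0.43 e, is more negative than that at the transition state of the substituted carbon at carbon path, -0.40 e. The alkyne carbons swap partners between the paths. The carbon meeting C7 shows up as C1 with a charge of -0.27 e at the transition state of the substituted carbon at oxygen path and as C3 with a charge of -0.07 e at the transition state of the substituted carbon at carbon path. The carbon meeting O2 shows up as C3 with a charge of 0.03 e at the transition state of the substituted carbon at oxygen path and as C1 with a charge of -0.17 e at the transition state of the substituted carbon at carbon path.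

The two products can be set side by side as well. The reaction energy in electronic energy between the separate, relaxed molecules of the two sides at ωB97M-V/def2-TZVP//B3LYP-D3(BJ)/def2-SVP in the gas phase on the substituted carbon at carbon path, -49.2 kcal/mol, is higher than that on the substituted carbon at oxygen path, -52.2 kcal/mol. The geometry calculation carries barriers of its own, and the barrier in electronic energy above the separated molecules at B3LYP-D3(BJ)/def2-SVP in the gas phase on the substituted carbon at carbon path, 8.0 kcal/mol, is higher than that on the substituted carbon at oxygen path, 6.9 kcal/mol.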